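Let us put both reactions on the board. The methoxycarbonyloxy member is `[CH2:9]=[O+:8][O-:5].COC(=O)O[CH:1]=[CH2:4]>>COC(=O)O[C@@H:1]1[CH2:9][O:8][O:5][CH2:4]1`, and the tert-butyl member is `[CH2:9]=[O+:8][O-:5].CC(C)(C)[CH:1]=[CH2:4]>>CC(C)(C)[C@@H:1]1[CH2:9][O:8][O:5][CH2:4]1`. The dipole is the same in both, `[CH2:9]=[O+:8][O-:5]`, with C9 at one end, O5 at the other and O8 in the middle carrying the formal positive charge. The alkene partner changes in one group alone. In `COC(=O)O[CH:1]=[CH2:4]` the group on C1 is methoxycarbonyloxy, attached through an oxygen, and in `CC(C)(C)[CH:1]=[CH2:4]` it is tert-butyl, attached through a carbon that bears three methyl groups. C4 is a plain methylene end in both.

So the changed group stands right on a reacting atom. C9-C1 forms at that very carbon, O5-C4 forms at its neighbour, and in the same step C1-C4 drops to a single bond, as does C9-O8. The product of each reaction is a ring of five atoms with two adjacent oxygens.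

What would we say from the structures alone? One would expect the oxygen on C1 to push electron density toward C4, and the forecaster took this to help the new bond to O5, probably mistakenly, since O5 is the nucleophilic end of the dipole. The forecaster reasoned that the lone pairs of the oxygen on C1 should also steady positive character building at C1 as C9 approaches, which is probably mistaken too, since C9 is the electrophilic end and would tend to build that character at C4. The forecaster thought that the tert-butyl group would offer none of this, with no lone pair on it. The forecaster argued that its three methyl groups would stand in the way of the dipole at C1 and demand extra distortion. The forecaster concluded that the methoxycarbonyloxy member should have the lower barrier, and it guessed the size of the gap as well.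

For the energies, energies are given in electronic energy at ωB97M-V/def2-TZVP//B3LYP-D3(BJ)/def2-SVP in the gas phase, unless something else is named, and a barrier is counted from the separated molecules. Turning to the two barriers, the blind forecast that the methoxycarbonyloxy member would have the lower barrier holds: the barrier in electronic energy above the separated molecules at ωB97M-V/def2-TZVP//B3LYP-D3(BJ)/def2-SVP in the gas phase for the methoxycarbonyloxy member, -1.9 kcal/mol, is lower than that for the tert-butyl member, -0.2 kcal/mol. The blind forecast of 2.0 kcal/mol for the gap by which the methoxycarbonyloxy member would lie below the other, both barriers taken in electronic energy above the separated molecules at ωB97M-V/def2-TZVP//B3LYP-D3(BJ)/def2-SVP in the gas phase, came out 0.3 kcal/mol too large, which counts as a hit. From one member to the other, the barrier in electronic energy above the separated molecules at ωB97M-V/def2-TZVP//B3LYP-D3(BJ)/def2-SVP in the gas phase of the methoxycarbonyloxy member lies 1.7 kcal/mol below that of the tert-butyl member.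

Now we go to the transition states. The question begins at C9-C1, which forms on the carbon carrying the group. Then we ask about O5-C4, on the neighbouring carbon. The bond orders are of Wiberg's kind, in the IAO basis and the charges are IAO charges, at B3LYP-D3(BJ)/def2-SVP. How far along the path do we stand? The transition state is early in both members. Bond by bond, C9-C1 and O5-C4 are about equally far along at the transition state of the methoxycarbonyloxy member, and at the transition state of the tert-butyl member, C9-C1 and O5-C4 are about equally far along. Set side by side, the two members are about the same in the share of its change in bond order that C9-C1 has made, the share of its change in bond order that O5-C4 has made, the charge on C9, the charge on O5 and the charge on C4, all at the transition state. We come back to C1, where the group sits: the charge on C1 at the transition state of the tert-butyl member, -0.16 e, is more negative than that at the transition state of the methoxycarbonyloxy member, 0.01 e.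

And where does each reaction end, once the ring is shut? The reaction energy in electronic energy between the separate, relaxed molecules of the two sides at ωB97M-V/def2-TZVP//B3LYP-D3(BJ)/def2-SVP in the gas phase for the tert-butyl member, -70.0 kcal/mol, and that for the methoxycarbonyloxy member, -70.8 kcal/mol, are about the same. One last look at the barriers: the barrier in electronic energy above the separated molecules at B3LYP-D3(BJ)/def2-SVP in the gas phase for the tert-butyl member, -3.7 kcal/mol, is higher than that for the methoxycarbonyloxy member, -5.4 kcal/mol.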